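`C/[CH:2]=[C:8](C)\[N:6]=[CH:9]\C`

A: Start with the bonds. C9-C2 forms, and that is the only new bond. C8-C2 drops to a single bond, C8-N6 rises to a double bond, and C9-N6 drops to a single bond.

B: Show me the chain you begin from.

A: It is `C/[CH:2]=[C:8](C)\[N:6]=[CH:9]\C`. C2 is joined to C8, C8 to N6, and N6 to C9, so C2 and C9 are the two ends of a chain of four atoms. Joining the ends gives `C[CH:2]1[C:8](C)=[N:6][CH:9]1C`.

B: And at the saddle point?

A: There the reacting atoms C2, C8, N6 and C9 form a ring of four atoms.

B: Each of the four carries a methyl group or sits next to one. Which carries what?

A: C2, C8 and C9 each bear one methyl group. N6 bears none.

B: Then the questions. How high is the climb to that ring? What does the closed product cost against the open chain? And how do both numbers differ when the same structures are evaluated at another level?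

A: A convention before any number: barriers are counted from the minimum at the reactant end of the path; unless something else is named they are given in electronic energy, in the gas phase, at B3LYP-D3(BJ)/def2-SVP. The saddle point and the minima on both sides were optimised at that level, and every other level is a single point on those structures.

B: Begin with the geometry's own level.

A: For the closure the calculation finds a barrier in electronic energy above the minimum at the reactant end of the path at B3LYP-D3(BJ)/def2-SVP in the gas phase that comes to 42.3 kcal/mol. The product end comes with a 5.6 kcal/mol reaction energy in electronic energy between the minima at the two ends of the path at B3LYP-D3(BJ)/def2-SVP in the gas phase.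

B: Now take the dispersion term away and keep the basis set.

A: That yields a barrier in electronic energy above the minimum at the reactant end of the path at B3LYP/def2-SVP//B3LYP-D3(BJ)/def2-SVP in the gas phase that comes to 43.0 kcal/mol. As for the shift, going from B3LYP-D3(BJ)/def2-SVP to B3LYP/def2-SVP//B3LYP-D3(BJ)/def2-SVP, in electronic energy in the gas phase, moves the barrier, counted from the minimum at the reactant end of the path, by 0.7 kcal/mol, which counts as about the same. The ring closure itself carries a 6.1 kcal/mol reaction energy in electronic energy between the minima at the two ends of the path at B3LYP/def2-SVP//B3LYP-D3(BJ)/def2-SVP in the gas phase.

B: Next come the two levels with the other basis set. Which do you take now?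

A: The one named here: computed on the same structures is a barrier in electronic energy above the minimum at the reactant end of the path at M06-2X/def2-TZVP//B3LYP-D3(BJ)/def2-SVP in the gas phase that comes to 43.3 kcal/mol. Against the geometry's own level, going from B3LYP-D3(BJ)/def2-SVP to M06-2X/def2-TZVP//B3LYP-D3(BJ)/def2-SVP, in electronic energy in the gas phase, raises the barrier, counted from the minimum at the reactant end of the path, by 1.1 kcal/mol. For the product end it has a 3.8 kcal/mol reaction energy in electronic energy between the minima at the two ends of the path at M06-2X/def2-TZVP//B3LYP-D3(BJ)/def2-SVP in the gas phase.

B: One level remains. What does it say of the barrier and of the product?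

A: The single points there give a barrier in electronic energy above the minimum at the reactant end of the path at ωB97M-V/def2-TZVP//B3LYP-D3(BJ)/def2-SVP in the gas phase that comes to 41.8 kcal/mol. The closed ring stands at a 1.8 kcal/mol reaction energy in electronic energy between the minima at the two ends of the path at ωB97M-V/def2-TZVP//B3LYP-D3(BJ)/def2-SVP in the gas phase.

B: And the shift of the barrier?

A: Here, going from B3LYP-D3(BJ)/def2-SVP to ωB97M-V/def2-TZVP//B3LYP-D3(BJ)/def2-SVP, in electronic energy in the gas phase, moves the barrier, counted from the minimum at the reactant end of the path, by 0.4 kcal/mol, which counts as about the same.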